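The forecaster pictured the left side of `O=S(=O)(c1ccccc1)[N:6]=[N+:2]=[N-:7].N#CC[CH:5]=[CH2:4]>>N#CC[C@@H:5]1[N:7]=[N:2][N:6](S(=O)(=O)c2ccccc2)[CH2:4]1` as a three-atom dipole meeting a two-atom alkene. As drawn, from left to right, this step is a 1,3-dipolar cycloaddition of an azide to an alkene. Let us name the molecules on the board: partner A is `[N-:7]=[N+:2]=[N:6]S(=O)(=O)c1ccccc1`, which bears N2, N6 and N7, and partner B is `[CH2:4]=[CH:5]CC#N`, which bears C4 and C5. We can read a good deal off the drawing. The sulfonyl group stands on N6, with a phenyl ring on its sulfur. The cyano group hangs on the carbon next to C5, and C4 is the methylene end of the double bond. Two bonds form, N6-C4 and N7-C5, and a five-membered ring closes with N2 between N6 and N7. In that ring C4-C5 drops to a single bond, and so does N6-N2.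

Now we follow the reasoning from these structures alone. The forecaster reasoned that the sulfonyl group on N6 would pull down the empty orbital of the azide. It expected the cyano group to sit too remote to do much, which would leave the double bond nearly neutral. The main interaction should then run from the filled orbital of the alkene into the empty orbital of the azide. The forecaster judged that C4 would carry the larger coefficient of that filled orbital. From this it concluded that N6-C4 would be the stronger and shorter of the two forming bonds at the transition state. N7-C5, at the internal carbon, should be the weaker and longer one. For the height of the climb, the forecaster argued that the sulfonyl group should help compared with an alkyl azide. It assumed that the plain alkene would work against that help. The alkene and the azide should be only partly distorted at the saddle point, and the forecaster inferred that the transition state would lie in the central region between reactants and product.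

Let us turn to the calculation and fix our convention for the climb: energies are given in electronic energy at ωB97M-V/def2-TZVP//B3LYP-D3(BJ)/def2-SVP in the gas phase, unless something else is named, and a barrier is counted from the separated molecules. The path has a single stage. The calculation gives a barrier in electronic energy above the separated molecules at ωB97M-V/def2-TZVP//B3LYP-D3(BJ)/def2-SVP in the gas phase that comes to 18.3 kcal/mol. The blind forecast of 21.0 kcal/mol for the barrier in electronic energy above the separated molecules at ωB97M-V/def2-TZVP//B3LYP-D3(BJ)/def2-SVP in the gas phase was 2.7 kcal/mol too high. For the step as a whole we write down a reaction energy of -31.3 kcal/mol in electronic energy between the separate, relaxed molecules of the two sides at ωB97M-V/def2-TZVP//B3LYP-D3(BJ)/def2-SVP in the gas phase.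

We go to the saddle point itself and draw in the two forming bonds. The optimised structure has N6-C4 at 2.13 Å at the transition state. The forecast of 2.12 Å for N6-C4 was 0.01 Å too short, which counts as a hit. On the other side of the ring the same structure has N7-C5 at 2.17 Å. The forecast of 2.40 Å for N7-C5 was 0.23 Å too long. Side by side, N6-C4 at the transition state, 2.13 Å, is shorter than N7-C5, 2.17 Å. For scale, the finished ring carries N6-C4 at 1.47 Å at the product end of the path and N7-C5 at 1.49 Å.

We turn to the electrons: the charges are IAO charges and the bond orders are of Wiberg's kind, in the IAO basis, at B3LYP-D3(BJ)/def2-SVP. At the saddle point we mark N6-C4 with a bond order of 0.33 at the transition state and N7-C5 with a bond order of 0.35. The bonds already present on the board appear as N6-N2 with a bond order of 1.40, C4-C5 with a bond order of 1.56 and N7-N2 with a bond order of 2.11. Charge passes between the molecules as well: partner B has given up 0.07 e of charge at the transition state, and partner A has taken up 0.07 e of charge at the transition state. On the azide end we compare a charge of -0.51 e on N6 at the reactant end of the path with a charge of -0.43 e on N6 at the transition state. On the methylene end we compare a charge of -0.28 e on C4 at the reactant end of the path with a charge of -0.23 e on C4 at the transition state.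

How far along the path have the new bonds come? N6-C4 has made 34% of its change in bond order, and N7-C5 has made 35% of its change in bond order. On average the two forming bonds stand at 34% of their change in bond order, and the calculation adds a synchronicity of 0.97 at the transition state. The blind forecast that the transition state would be central does not hold: this is an early transition state.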